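`C[C:8](C)=[N+:4]=[N-:2].CO[C:9](C)=[CH2:7]`

Two new bonds have to be made here: C8-C7 forms and N2-C9 forms. Nothing breaks outright, but C8-N4 drops to a single bond and C7-C9 drops to a single bond.

Now trace the atoms. You start from `C[C:8](C)=[N+:4]=[N-:2]`, where C8 carries two methyl groups and is joined to N4, with a formal positive charge on N4 and a formal negative charge on N2. Its partner is `[CH2:7]=[C:9](C)OC`, where C7 is the methylene end and C9 carries a methyl group and a methoxy group. Each product has a five-membered ring; for this pair of partners it is `CO[C@@:9]1(C)[CH2:7][C:8](C)(C)[N:4]=[N:2]1`. In the ring, C7 stands between C8 and C9, and the two nitrogens stay joined to each other. Count the neighbours of C9 at the end: N2, C7, a methyl group and the methoxy group.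

What is changed in the second reaction? Replace that methoxy group with a methyl group, and the partner becomes `[CH2:7]=[C:9](C)C`, with the product `C[C:8]1(C)[CH2:7][C:9](C)(C)[N:2]=[N:4]1`. Where does the change sit? Directly on C9, an atom that gains a bond in this step. What does it do to the barrier? And what does it do at the transition state, bond by bond?

Begin with the energies, where the level is ωB97M-V/def2-TZVP//B3LYP-D3(BJ)/def2-SVP in the gas phase and the energies are given in electronic energy, unless something else is named; a barrier is counted from the separated molecules. In the calculation, going from the methyl member to the methoxy member raises the barrier in electronic energy above the separated molecules at ωB97M-V/def2-TZVP//B3LYP-D3(BJ)/def2-SVP in the gas phase by 4.9 kcal/mol, from 13.6 kcal/mol to 18.5 kcal/mol.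

Now turn to the two transition states, and you need one convention for them: bond orders are Wiberg bond orders in the IAO basis, at B3LYP-D3(BJ)/def2-SVP. Where do these structures stand on the path? The transition state is early in both members.

Start with the new bond on the changed atom. What distance separates N2 and C9 in each member? N2-C9 at the transition state of the methoxy member, 2.38 Å, is longer than that bond at the transition state of the methyl member, 2.31 Å.

Then go to the other new bond, C8-C7, and to the shares of bond-order change on both new bonds. The two members are about the same in the C8-C7 distance, the share of its change in bond order that C8-C7 has made and the share of its change in bond order that N2-C9 has made, all at the transition state.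

Where does the step end for each member? Set the products against their separate reactants: the reaction energy in electronic energy between the separate, relaxed molecules of the two sides at ωB97M-V/def2-TZVP//B3LYP-D3(BJ)/def2-SVP in the gas phase for the methyl member, -43.8 kcal/mol, is lower than that for the methoxy member, -40.0 kcal/mol.

You can also place a second pair of barriers beside the first: the barrier in electronic energy above the separated molecules at B3LYP-D3(BJ)/def2-SVP in the gas phase for the methyl member, 10.5 kcal/mol, is lower than that for the methoxy member, 14.8 kcal/mol.

Which N2-C9 distance goes with which barrier in this pair?

In this pair the lower barrier in electronic energy above the separated molecules at ωB97M-V/def2-TZVP//B3LYP-D3(BJ)/def2-SVP in the gas phase goes with the shorter N2-C9 distance at the transition state.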